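Let us look at what sits around the reacting atoms, with the drawing in front of us: `C[N+:9](=[CH2:6])[N-:8]C(=O)C(F)(F)F.CN(C)C(=O)[C:3]#[CH:2]>>CN(C)C(=O)[C:3]1=[CH:2][CH2:6][N:9](C)[N:8]1C(=O)C(F)(F)F`. In the molecule on the left, N9 carries a methyl group and a formal positive charge, and it is double-bonded to the methylene end C6. Next to it stands N8, with the formal negative charge, and N8 carries the trifluoroacetyl group. In the molecule on the right, C3 and C2 are joined by a triple bond; C3 carries the dimethylamide group, and C2 carries one hydrogen.

Now we read across to the product. Two bonds form: C6-C2 and N8-C3. We can read the pairing off the labels: each end of the three-atom chain C6, N9, N8 meets one end of the triple bond. C6-N9 drops to a single bond, and C2-C3 drops to a double bond. The product as drawn has a five-membered ring, with the dimethylamide group on C3 and the trifluoroacetyl group on N8.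

As drawn, from left to right, this step is a 1,3-dipolar cycloaddition of an azomethine imine to an alkyne.

What we cannot read from the drawing is the height of the pass. How high is the saddle point? From which starting point do we count it? And how far does the number differ from one level to the next on the same structures?

The saddle point and the minima on both sides were optimised at B3LYP-D3(BJ)/def2-SVP in the gas phase; every other level here is a single point on those geometries. Unless the sentence names something else, read every energy as electronic energy at B3LYP-D3(BJ)/def2-SVP in the gas phase and every barrier as measured from the separated molecules. On these terms the step carries a 1.9 kcal/mol barrier at B3LYP-D3(BJ)/def2-SVP in the gas phase, in electronic energy, above the separated molecules. The step as a whole comes to a -61.7 kcal/mol reaction energy at B3LYP-D3(BJ)/def2-SVP in the gas phase, in electronic energy, between the separate, relaxed molecules of the two sides.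

Now the starting point. The path also passes through a complex of the two partners. From there the climb comes out as a 12.1 kcal/mol barrier at B3LYP-D3(BJ)/def2-SVP in the gas phase, in electronic energy, above the complex of the two partners. Counted from the complex of the two partners the barrier in electronic energy at B3LYP-D3(BJ)/def2-SVP in the gas phase is 10.2 kcal/mol higher than counted from the separated molecules. One caution: in a basis of this size each partner borrows the other's basis functions once the two are close, which lowers the complex and the transition state by a few kcal/mol against the separated molecules (basis-set superposition).

Now the levels. We keep the structures and write one barrier per level on the board. That brings us to B3LYP/def2-SVP, a single point with the dispersion term left out. Here the step carries an 11.9 kcal/mol barrier at B3LYP/def2-SVP//B3LYP-D3(BJ)/def2-SVP in the gas phase, in electronic energy, above the separated molecules. At B3LYP-D3(BJ)/def2-SVP, in electronic energy, the D3(BJ) dispersion term lowers the barrier, counted from the separated molecules, by 10.0 kcal/mol. For the step as a whole this single point gives a -52.2 kcal/mol reaction energy at B3LYP/def2-SVP//B3LYP-D3(BJ)/def2-SVP in the gas phase, in electronic energy, between the separate, relaxed molecules of the two sides.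

One single point remains on the same structures. The saddle point there stands at a 6.1 kcal/mol barrier at ωB97X-D/def2-SVP//B3LYP-D3(BJ)/def2-SVP in the gas phase, in electronic energy, above the separated molecules. From B3LYP-D3(BJ)/def2-SVP to ωB97X-D/def2-SVP//B3LYP-D3(BJ)/def2-SVP the barrier, counted from the separated molecules, rises by 4.2 kcal/mol; both barriers are in electronic energy in the gas phase. For the step as a whole we write down a -67.9 kcal/mol reaction energy at ωB97X-D/def2-SVP//B3LYP-D3(BJ)/def2-SVP in the gas phase, in electronic energy, between the separate, relaxed molecules of the two sides. Outside that comparison, for steps of this kind the more reliable ωB97M-V/def2-TZVP puts the reaction energy about 8 kcal/mol higher than ωB97X-D/def2-SVP does, which would make it about -60 kcal/mol for this step. ωB97M-V/def2-TZVP also gives this step a barrier of 9.9 kcal/mol above the separated molecules.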